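What has to happen to the bonds in `C[c:8]1[n:7][n:6](-c2cc(F)cc(F)c2)[c:1](=O)[o:5]1>>C[C:8]#[N+:7][N-:6]c1cc(F)cc(F)c1.O=[C:1]=[O:5]`, and how high is the barrier of this step?

The two bonds that break are C8-O5 and N6-C1, and the other changes are changes of order between atoms already joined.

As drawn, from left to right, this step is a loss of carbon dioxide from a 1,3,4-oxadiazol-2(3H)-one to a nitrile imine.

The reactant is a five-membered ring that runs from C8 through N7, N6, C1 and O5 and back to C8. It holds two ring carbons, two adjacent ring nitrogens and one ring oxygen. C8 is bonded to N7 and O5 and carries a methyl group. N7 bears no substituent beyond its two ring neighbours. N6 carries the aryl group, a phenyl ring with fluorine atoms at both positions meta to N6. C1 stands between N6 and O5 and carries the exocyclic carbonyl oxygen.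

Now read across the arrow. C8-O5 breaks, which parts the ring oxygen from the carbon that bears the methyl group. N6-C1 breaks, which parts the carbonyl carbon from the aryl-bearing nitrogen. The ring is open and the molecule has become two. One of them is carbon dioxide: C1-O5 rises to a double bond, and C1 now bears only its two oxygens. The other is an open chain running from the methyl group through C8, N7 and N6 to the aryl group. In it, C8-N7 rises to a triple bond, N7 bears a formal positive charge and N6 a formal negative charge.

Electronic energies in the gas phase, barriers from the reactant at its lowest located minimum; both levels on geometries from B3LYP-D3(BJ)/def2-SVP.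

At B3LYP/def2-SVP this step's barrier is 53.4 kcal/mol, at B3LYP-D3(BJ)/def2-SVP 53.6 kcal/mol: a move by +0.2 kcal/mol.

That move has a median of +0.1 kcal/mol in its class (35 steps computed alike) and runs from -0.1 kcal/mol to +0.2 kcal/mol in eight of ten: this step lies at the upper edge of that span.

A small median move, +0.1 kcal/mol: on a next step of this class computed alike allow for 0.2 kcal/mol around the barrier at B3LYP/def2-SVP with the median added: so near the sum came to the barrier at B3LYP-D3(BJ)/def2-SVP in eight of ten or more of these steps.

Held against this step: the sum, 53.5 kcal/mol, lies 0.1 kcal/mol from the barrier at B3LYP-D3(BJ)/def2-SVP, 53.6 kcal/mol: inside the allowance.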